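`CC[S@:3](=O)C(OC)OC.C[C:4](=[O:1])[O:7][OH:5]`

S3-O5 has to form. H5-O1 has to form. O5-H5 has to break, and so does O5-O7. That is my list, and I start from it. I write the reaction out: `CC[S@:3](=O)C(OC)OC.C[C:4](=[O:1])[O:7][OH:5]>>CC[S@:3](=O)(C(OC)OC)=[O:5].C[C:4]([OH:1])=[O:7]`. As drawn, from left to right, this step is an oxidation of a sulfoxide to a sulfone by a peracid.

Now I read the left side. S3 is bonded to an ethyl group, to one oxygen and to the carbon that carries two methoxy groups. In the other partner, C4 carries a methyl group, a double bond to O1 and a single bond to O7. O7 is bonded to O5, and O5 is bonded to H5.

Now the right side. O5 is on S3, and S3 holds two oxygens. S3 keeps its ethyl group and the carbon with the two methoxy groups. C4 keeps its methyl group. The former H5 is on O1. C4-O1 drops to a single bond. O7-C4 rises to a double bond. So O5 moves from O7 to S3, and H5 moves from O5 to O1. I have my atoms to watch: S3, O5, O7, H5 and O1. What I lack is the height of the barrier, the place of the transition state and the order of events.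

I fix my terms. What follows is electronic energy at B3LYP-D3(BJ)/def2-SVP in the gas phase wherever nothing else is named, with each barrier counted from the complex of the two partners. By bond order is meant the Wiberg bond order in the IAO basis. The path has a single stage.

How high is the climb? It comes out as a 12.1 kcal/mol barrier in electronic energy above the complex of the two partners at B3LYP-D3(BJ)/def2-SVP in the gas phase. Beside it stands a 20.8 kcal/mol barrier in electronic energy above the complex of the two partners at ωB97M-V/def2-TZVP//B3LYP-D3(BJ)/def2-SVP in the gas phase.

Where does the transition state lie? The transition state comes at 36% of the stretch of the path in which the bonds change. I look at S3, O5, O7, H5 and O1 at that point. At 36% of the stretch of the path in which the bonds change the electronic energy at B3LYP-D3(BJ)/def2-SVP in the gas phase is 12.1 kcal/mol above the complex of the two partners, with S3-O5 at 2.16 Å (bond order 0.31), H5-O1 at 1.69 Å (0.13), O5-H5 at 1.00 Å (0.73), O5-O7 at 1.78 Å (0.53).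

Which has come further at the transition state, S3-O5 or O5-O7? O5-O7 is further along than S3-O5 at the transition state. And O5-H5 beside O5-O7? At the transition state, O5-H5 is less advanced than O5-O7. How far have S3-O5, O5-O7, H5-O1 and O5-H5 come at the transition state? Judged by how far the bond changes have come at the transition state, 23% on average (under 40% early, over 60% late), the transition state is early; the per cent of the stretch says where it lies on the way, which is another measure.

Do S3-O5, O5-O7, H5-O1 and O5-H5 change together or one after the other? Along the path O5-O7 changes before S3-O5, and along the path H5-O1 lags behind S3-O5. Along the path H5-O1 and O5-H5 change together.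

I turn to H5 and O1 now. At 77% of the stretch of the path in which the bonds change the electronic energy at B3LYP-D3(BJ)/def2-SVP in the gas phase is 0.1 kcal/mol below the complex of the two partners, with S3-O5 at 1.79 Å (bond order 0.72), H5-O1 at 1.52 Å (0.26), O5-H5 at 1.09 Å (0.59), O5-O7 at 2.18 Å (0.13). At 77% of that stretch the path is not yet at its end: the energy there lies 64.7 kcal/mol above the minimum at the product end of the path. The calculation gives a -64.8 kcal/mol reaction energy in electronic energy between the minima at the two ends of the path at B3LYP-D3(BJ)/def2-SVP in the gas phase. The def2-SVP basis is too small for the bonds of oxidised sulfur. With the geometries unchanged, a better level, ωB97M-V/def2-TZVP, gives this step a reaction energy of -78.3 kcal/mol.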